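The nitrone `C/[N+:3]([O-:6])=[CH:8]/C1CC1` carries a methyl group on N3, with O6 on that same nitrogen, and C8 bears a cyclopropyl group and one hydrogen. Formally N3 is positive and O6 is negative. The alkyne `C1CC1[C:5]#[CH:2]` carries a second cyclopropyl group on C5, and C2 at its end bears a hydrogen. The reaction leads to `C[N:3]1[O:6][CH:2]=[C:5](C2CC2)[C@@H:8]1C1CC1`. The drawing settles which ends meet: C8 joins C5, the two carbons that bear the cyclopropyl groups, and O6 joins C2, the carbon that bears hydrogen. Two bonds form, C8-C5 and O6-C2, and a five-membered ring of N3, O6, C2, C5 and C8 closes. C8-N3 drops to a single bond. C5-C2, a triple bond in the alkyne, is drawn as a double bond in the product. The step drawn here, read from left to right, is a 1,3-dipolar cycloaddition of a nitrone to an alkyne.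

At the saddle point of this step the reacting atoms form a ring of five atoms. That saddle point and the minima on both sides were optimised at B3LYP-D3(BJ)/def2-SVP in gas phase, and every other level here is a single point on those geometries. How high is the barrier at the geometry's own level? What shift does each of the other three levels bring? And what energy separates the two sides of the reaction at each level? Barriers are counted from the separated molecules; unless something else is named they are given in electronic energy, in the gas phase, at B3LYP-D3(BJ)/def2-SVP.

The shifts come ahead of the barriers themselves, one single point at a time. For the opening single point, set against B3LYP-D3(BJ)/def2-SVP, M06-2X/6-31G(d)//B3LYP-D3(BJ)/def2-SVP raises the barrier, counted from the separated molecules, by 1.3 kcal/mol, both in electronic energy in the gas phase. The next single point keeps the basis set of the geometry's own level, and there set against B3LYP-D3(BJ)/def2-SVP, PBE0-D3(BJ)/def2-SVP//B3LYP-D3(BJ)/def2-SVP lowers the barrier, counted from the separated molecules, by 1.3 kcal/mol, both in electronic energy in the gas phase. For the remaining single point, set against B3LYP-D3(BJ)/def2-SVP, ωB97X-D/def2-TZVP//B3LYP-D3(BJ)/def2-SVP raises the barrier, counted from the separated molecules, by 7.1 kcal/mol, both in electronic energy in the gas phase. The heights themselves remain, and in that same order of levels the barrier in electronic energy above the separated molecules in the gas phase, always with the saddle point and the minima on both sides as optimised at B3LYP-D3(BJ)/def2-SVP, comes to 10.7 kcal/mol at B3LYP-D3(BJ)/def2-SVP, 12.0 kcal/mol at M06-2X/6-31G(d), 9.4 kcal/mol at PBE0-D3(BJ)/def2-SVP and 17.8 kcal/mol at ωB97X-D/def2-TZVP.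

Now the two ends of the step, with the nitrone and the alkyne on one side and the five-membered ring on the other. At the geometry's own level the step carries a reaction energy of -48.0 kcal/mol at B3LYP-D3(BJ)/def2-SVP in the gas phase, in electronic energy, between the separate, relaxed molecules of the two sides. The opening single point assigns it a reaction energy of -54.2 kcal/mol at M06-2X/6-31G(d)//B3LYP-D3(BJ)/def2-SVP in the gas phase, in electronic energy, between the separate, relaxed molecules of the two sides. Next in the same order stands a reaction energy of -55.4 kcal/mol at PBE0-D3(BJ)/def2-SVP//B3LYP-D3(BJ)/def2-SVP in the gas phase, in electronic energy, between the separate, relaxed molecules of the two sides. The remaining single point gives a reaction energy of -46.1 kcal/mol at ωB97X-D/def2-TZVP//B3LYP-D3(BJ)/def2-SVP in the gas phase, in electronic energy, between the separate, relaxed molecules of the two sides.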